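As drawn in `C=[N:3][C:1](=C)[CH:5]=[O:8]>>C=[N:3][CH:5]1[O:8][C:1]1=C`, the reactant is an open chain with C1 at its centre: C1 carries a methylene end on a double bond, the formyl group with C5 as its carbon and O8 as its oxygen, and N3, which bears a methylene end on a double bond of its own. The steps classed with this one are steps that start from one molecule, taken from two public data sets and computed anew; they share one pattern of bonds with it: a carbon-nitrogen bond forms, a carbon-oxygen bond forms, a carbon-nitrogen bond breaks and a carbon-oxygen double bond becomes a single bond. The class takes in which changing bonds share an atom and leaves out all else in a structure; in size the members go up to 9 non-hydrogen atoms. C5 bears one hydrogen beside its double bond to O8, and C1 carries no hydrogen. N3 also carries no hydrogen, and its single bond goes to C1. The reactant has no ring and no formal charge. Two bonds form and one breaks in this step, while a fourth bond changes its order. The C1-N3 bond breaks, and the new C5-N3 bond takes the nitrogen from C1 to the formyl carbon. O8 gains a new bond to C1, C1-O8, and C5-O8 drops to a single bond. At the saddle point the reacting atoms C1, N3, C5 and O8 form a ring of four atoms. The product `C=[N:3][CH:5]1[O:8][C:1]1=C` holds a new three-membered ring of C1, C5 and O8, in which C5 now bears N3 and O8 and C1 now bears O8. Barriers from the minimum at the reactant end of the path, in electronic energy, in the gas phase, on geometries optimised at B3LYP-D3(BJ)/def2-SVP. 94.1 kcal/mol at B3LYP-D3(BJ)/def2-SVP, 92.9 kcal/mol at ωB97M-V/def2-TZVP: this step's barrier moves by -1.2 kcal/mol between the two. The class's own record, 109 steps computed alike: a median move of -2.7 kcal/mol, eight of ten from -5.6 kcal/mol to +1.6 kcal/mol: this step lies inside that span. A median move of -2.7 kcal/mol is less than the scatter around it: the allowance counts for more than the median; for a next step computed alike expect the barrier at ωB97M-V/def2-TZVP within 4.3 kcal/mol of its barrier at B3LYP-D3(BJ)/def2-SVP plus the class's median: in the class itself that held for eight of ten or more of the steps. This step's own barriers, 94.1 kcal/mol at B3LYP-D3(BJ)/def2-SVP and 92.9 kcal/mol at ωB97M-V/def2-TZVP, differ by 1.2 kcal/mol; the sum with the median, 91.4 kcal/mol, is 1.5 kcal/mol off, within the allowance; on this step the median added makes the miss larger, not smaller. The 109 steps counted include this step.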